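Start at the reactant end, where no bond has begun to change and the two molecules stand as drawn. As a bench chemist, I read the drawing before I look at any number. The first molecule is `CC(=O)[C:3]#[N+:6][S-:2]`. An acetyl group sits on C3, C3 is triple-bonded to N6, and N6 carries S2. The positive formal charge is on N6 and the negative one is on S2. The second molecule is `[CH:1]#[C:7]C(C)(C)C`, a terminal alkyne. C7 carries a tert-butyl group, C1 carries the one hydrogen, and a triple bond joins C7 to C1.

The whole step, with the reacting atoms labelled, is `CC(=O)[C:3]#[N+:6][S-:2].CC(C)(C)[C:7]#[CH:1]>>CC(=O)[c:3]1[n:6][s:2][cH:1][c:7]1C(C)(C)C`.

The step drawn here, read from left to right, is a 1,3-dipolar cycloaddition of a nitrile sulfide to an alkyne.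

Now compare the two sides atom by atom. Two bonds form. C3-C7 is one new bond, and S2-C1 is the other. The right side holds a five-membered ring with an acetyl group and a tert-butyl group on neighbouring ring carbons, and it shows no formal charges. Going round that ring, the atoms run C3, N6, S2, C1, C7. The sulfur is therefore joined to the carbon that keeps its hydrogen, and C3 is joined to the carbon that bears the tert-butyl group. C3-N6 and C7-C1, both triple on the left, stand inside the ring on the right. The nitrogen-sulfur link is there on both sides. The acetyl group and the tert-butyl group are drawn the same on both sides, so neither one enters the list of changing bonds.

That leaves some plain questions. How high is the climb? Where on the path does the transition state lie? Do C3-C7 and S2-C1 change together, or one after the other? And how much energy separates the two ends?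

To answer these, the ground rules have to be set. The level is B3LYP-D3(BJ)/def2-SVP in the gas phase and the energies are given in electronic energy, unless something else is named; a barrier is counted from the complex of the two partners. The bond orders are of Wiberg's kind, in the IAO basis and the charges are IAO charges.

Take the pair of gaps that have to close, the one between C3 and C7 and the one between S2 and C1, and stop partway up the climb. 25% into the stretch of the path in which the bonds change, the electronic energy at B3LYP-D3(BJ)/def2-SVP in the gas phase stands at 15.6 kcal/mol above the complex of the two partners; C3-C7 is 2.46 Å long (bond order 0.22), S2-C1 is 2.68 Å long (0.23).

Next, look at the top of the climb. The calculation finds a barrier in electronic energy above the complex of the two partners at B3LYP-D3(BJ)/def2-SVP in the gas phase that comes to 15.7 kcal/mol. Right beside it stands a barrier in electronic energy above the complex of the two partners at ωB97M-V/def2-TZVP//B3LYP-D3(BJ)/def2-SVP in the gas phase that comes to 18.8 kcal/mol.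

Now place that top on the path. The transition state lies at 26% of the stretch of the path in which the bonds change, and judged by how far the bond changes have come, the transition state is early.

Turn to the pair of new bonds. S2-C1 and C3-C7 are about equally far along at the transition state. Taking each bond on its own, C3-C7 reaches half of its change at 49% of the stretch of the path in which the bonds change, and S2-C1 reaches half of its change at 49% of that stretch. For the profile as a whole, the path runs in one stage.

Now go to the far edge of the stretch and read the same two distances again, with the energy beside them. 100% into the stretch of the path in which the bonds change, the electronic energy at B3LYP-D3(BJ)/def2-SVP in the gas phase stands at 60.9 kcal/mol below the complex of the two partners; C3-C7 is 1.52 Å long (bond order 1.16), S2-C1 is 1.82 Å long (1.13). The point at 100% of that stretch is not the path's end: its energy stands 14.2 kcal/mol above the minimum at the product end of the path. Across the step, the calculation puts a reaction energy in electronic energy between the minima at the two ends of the path at B3LYP-D3(BJ)/def2-SVP in the gas phase that comes to -75.1 kcal/mol. B3LYP-D3(BJ)/def2-SVP puts this step's reaction energy too high: on the same geometries ωB97M-V/def2-TZVP gives -83.3 kcal/mol.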